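In `C[C@@H:3]1[CH:4]=[CH:5][S:9]1>>C/[CH:3]=[CH:4]/[CH:5]=[S:9]`, a methyl group and one hydrogen sit on C3, the stereocentre of the reactant and the carbon bonded to S9, while C4 and C5 each carry one hydrogen. As drawn, from left to right, this step is a four-electron ring opening of a 2H-thiete. The reactant is a four-membered ring of C3, C4, C5 and S9, with a double bond between C4 and C5 and with sulfur held by single bonds to C3 and C5. S9-C3 breaks, and the ring opens to the chain `C/[CH:3]=[CH:4]/[CH:5]=[S:9]`. S9-C5 rises to a double bond at the end of that chain. C4-C3 rises to a double bond with trans geometry, and C5-C4 drops to a single bond between the two double bonds. S9 now bears C5 alone, and C3, no longer a stereocentre, bears the methyl group, its hydrogen and doubly bonded C4. The two barriers told here count from the reactant at its lowest located minimum; in this class one molecule passes through the saddle point; all at B3LYP-D3(BJ)/def2-SVP, geometries and harmonic frequencies too, as an ideal gas at 298.15 K and 1 atm. A free energy of activation holds more than the electronic barrier: the changes in zero-point energy and thermal enthalpy, and the entropy change times minus the temperature. In electronic energy the barrier is 20.8 kcal/mol, in free energy 18.6 kcal/mol: this step's correction comes to -2.2 kcal/mol. By itself the entropy term is -0.8 kcal/mol: on one molecule's way to the saddle point, translation and nearly all rotation stay as they were. -1.2 kcal/mol is the median correction over 106 of the class's steps, and -1.9 kcal/mol to -0.5 kcal/mol holds four in five of them; the step told here lies under that range. To estimate a further step of this class, take 1.2 kcal/mol off its electronic barrier and expect to be within 0.7 kcal/mol, as for at least four in five counted steps. The rule's answer for this step is 19.6 kcal/mol, the calculated barrier 18.6 kcal/mol; they part by 1.0 kcal/mol: outside the margin.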